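Question: what does the step `C=C[C:4]#[N+:3][O-:2].CCN(C)[C:1]#[N:9]>>C=C[c:4]1[n:3][o:2][c:1](N(C)CC)[n:9]1` do to its two molecules, bond by bond?

The left side holds two molecules. In `C=C[C:4]#[N+:3][O-:2]` a vinyl group sits on C4, the carbon end of the C4-N3 triple bond; N3 bears a formal positive charge and the neighbouring O2 a formal negative charge. In `CCN(C)[C:1]#[N:9]` C1 is the carbon of the cyano group and carries an amino nitrogen with one ethyl and one methyl group, while N9 is the terminal nitrogen and bears no substituent.

As drawn, from left to right, this step is a 1,3-dipolar cycloaddition of a nitrile oxide to a cyano group.

The right side holds one molecule, `C=C[c:4]1[n:3][o:2][c:1](N(C)CC)[n:9]1`, an oxadiazole whose five-membered ring consists of C4, N3, O2, C1 and N9. Two bonds form, each joining the two starting molecules: C4-N9 links the vinyl-bearing carbon to the terminal nitrogen, and O2-C1 links the oxygen to the amino-bearing carbon. No bond breaks outright. The two triple bonds are gone: in one drawing of the ring, C4-N3 and N9-C1 are double bonds. The formal charges on N3 and O2 are gone as well. N9 stands in the ring between the vinyl-bearing C4 and the amino-bearing C1.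

Both reaction energies are differences between the separate, relaxed molecules of the two sides, product side less reactant side; in this class two molecules become one; geometries, harmonic frequencies and energies are all computed at B3LYP-D3(BJ)/def2-SVP in the gas phase; each species counts as an ideal gas at 1 atm, 298.15 K. This step has an electronic reaction energy of -64.9 kcal/mol; in free energy it stands at -46.6 kcal/mol: a correction of +18.3 kcal/mol. The entropy term alone comes to +15.2 kcal/mol: the product is one molecule where two moved and turned freely, and that motion is now vibration; the remaining +3.1 kcal/mol of the correction comes from zero-point energy and thermal enthalpy. Class aside, over 22,021 computed steps in which two molecules become one, none larger than 28 non-hydrogen atoms, the median correction is +18.1 kcal/mol, four in five from +16.1 kcal/mol to +19.7 kcal/mol; where no class is known, add 18.1 kcal/mol to the electronic reaction energy and keep a margin of 2.0 kcal/mol. That margin comes from the classes counted, most of them cycloadditions, and does not hold for every class: many steps that join two molecules add only about 15 kcal/mol. For the 66 steps counted in this class alone the correction has a median of +17.4 kcal/mol and spans +16.2 kcal/mol to +18.4 kcal/mol in four cases of five; this step's own correction lies inside that range. The class's rule gives a further step's reaction energy in free energy as its electronic reaction energy plus 17.4 kcal/mol, give or take 1.2 kcal/mol (how far that range reaches from its median); neither margin says how accurate a reaction energy is at this level: each measures the spread of the correction. For this step the count of molecules alone leads to -46.8 kcal/mol, the calculation to -46.6 kcal/mol: a gap of 0.2 kcal/mol, inside the count's margin of 2.0 kcal/mol. By the class's rule the estimate is -64.9 kcal/mol plus 17.4 kcal/mol, or -47.5 kcal/mol: a gap of 0.9 kcal/mol to the computed -46.6 kcal/mol, inside that rule's margin of 1.2 kcal/mol; the nearer estimate is the coarser one.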